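`[CH3:3][OH:1].CCC[C@@H](C)[CH:7]=[O:6]`

The bonds to be made and broken, H3-C7 and H1-O6 on the one side, H3-C3 and O1-H1 on the other, stand in the reaction as drawn: `[CH3:3][OH:1].CCC[C@@H](C)[CH:7]=[O:6]>>[CH2:3]=[O:1].CCC[C@@H](C)[CH2:7][OH:6]`. As drawn, from left to right, this step is an uncatalysed transfer of two hydrogens from an alcohol to a carbonyl group.

The alcohol is methanol, `[CH3:3][OH:1]`. Its carbon, C3, bears three hydrogens, one of them H3, and its oxygen, O1, bears H1. C3 and O1 are joined to each other and otherwise to hydrogen alone, and the drawing places no further group at either atom. Two of the four hydrogens of methanol move in the reaction; the other two stay on C3 throughout.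

The carbonyl partner is an aldehyde, `CCC[C@@H](C)[CH:7]=[O:6]`. Its carbonyl carbon, C7, is double-bonded to O6 and bears one hydrogen. The third neighbour of C7 is a stereocentre, a carbon that carries a methyl group, a propyl chain and one hydrogen. O6 is bonded to C7 alone and bears no hydrogen as drawn.

On the alcohol side, H3-C3 breaks, O1-H1 breaks, and C3-O1 rises to a double bond. On the aldehyde side, H3-C7 forms, H1-O6 forms, and C7-O6 drops to a single bond. H3 is bonded to carbon on both sides of the arrow, and H1 to oxygen on both sides.

The new double bond makes formaldehyde, `[CH2:3]=[O:1]`, with two hydrogens on C3 and none on O1. The two new bonds to hydrogen make a primary alcohol, `CCC[C@@H](C)[CH2:7][OH:6]`, with two hydrogens on C7 and a hydroxyl group at O6. No carbon-carbon bond is among the bonds that change, and the configuration at the stereocentre is drawn unchanged.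

In this class two molecules meet at the saddle point; level, geometries and harmonic frequencies: B3LYP-D3(BJ)/def2-SVP; ideal gases, 298.15 K, 1 atm each; barriers count from the separated molecules. From electronic to Gibbs free energy a barrier adds three changes: zero-point energy, thermal enthalpy, and entropy times minus the temperature. In electronic energy 22.2 kcal/mol, in free energy 31.5 kcal/mol: this reaction's correction comes to +9.3 kcal/mol. The entropy term alone comes to +12.7 kcal/mol: at the saddle point two molecules move as one unit, and free motion has turned into vibration. Four in five of 91 counted reactions of the class show a correction from +8.9 kcal/mol to +10.4 kcal/mol, median +9.7 kcal/mol; here it lies inside that range. For a further reaction of the class: its electronic barrier plus 9.7 kcal/mol, margin 0.8 kcal/mol: enough in at least four of five counted reactions. This reaction's own sum, 31.9 kcal/mol, misses the computed 31.5 kcal/mol by 0.4 kcal/mol: inside the margin. On the same geometries the more reliable ωB97M-V/def2-TZVP gives this step an electronic barrier of 30.8 kcal/mol.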